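How high is the barrier when this azide meets this alkene, and how far does that number differ from one level of theory to another?

Let us begin with the step as drawn, `N#CC[N:1]=[N+:8]=[N-:5].C[C:6](C)=[CH:2]C(=O)C(F)(F)F>>C[C:6]1(C)[N:1](CC#N)[N:8]=[N:5][C@H:2]1C(=O)C(F)(F)F`. On the azide, N1 carries a methylene group bearing a cyano group, N8 is the central nitrogen and N5 is the terminal nitrogen. On the alkene, C6 carries two methyl groups, while C2 carries one hydrogen and a carbonyl group, and the trifluoromethyl group stands on that carbonyl carbon. Two bonds form: N1-C6 joins the azide to the carbon with the two methyl groups, and N5-C2 joins it to the carbon with the carbonyl group. C6-C2 drops to a single bond, and N1-N8 drops to a single bond. The product as drawn holds a five-membered ring of N1, N8, N5, C2 and C6.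

As drawn, from left to right, this step is a 1,3-dipolar cycloaddition of an azide to an alkene.

In the calculation, the reacting atoms at the saddle point form a ring of five atoms. The carbonyl group on C2 is s-cis there, with its oxygen on the same side of its bond to C2 as the double bond C6-C2. That saddle point and the minima on both sides were optimised at B3LYP-D3(BJ)/def2-SVP in the gas phase, and every other level here is a single-point energy on those geometries.

Two questions are now open. How high is the barrier at the level of the geometries, and what energy lies between the two sides? And what do these numbers read at the other levels?

Energies are given in electronic energy at B3LYP-D3(BJ)/def2-SVP in the gas phase and a barrier is counted from the separated molecules, unless something else is named.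

The calculation gives this step an 11.6 kcal/mol barrier at B3LYP-D3(BJ)/def2-SVP in the gas phase, in electronic energy, above the separated molecules. For the overall change, it finds a reaction energy of -21.7 kcal/mol at B3LYP-D3(BJ)/def2-SVP in the gas phase, in electronic energy, between the separate, relaxed molecules of the two sides.

Turning to the next level, the step has an 11.1 kcal/mol barrier at B3LYP-D3(BJ)/6-31G(d)//B3LYP-D3(BJ)/def2-SVP in the gas phase, in electronic energy, above the separated molecules. Alongside it stands a reaction energy of -22.7 kcal/mol at B3LYP-D3(BJ)/6-31G(d)//B3LYP-D3(BJ)/def2-SVP in the gas phase, in electronic energy, between the separate, relaxed molecules of the two sides. Going from B3LYP-D3(BJ)/def2-SVP to B3LYP-D3(BJ)/6-31G(d)//B3LYP-D3(BJ)/def2-SVP, in electronic energy in the gas phase, moves the barrier, counted from the separated molecules, by 0.5 kcal/mol: the two values count as about the same.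

Turning to the remaining level, the step has a 17.2 kcal/mol barrier at ωB97X-D/6-311+G(d,p)//B3LYP-D3(BJ)/def2-SVP in the gas phase, in electronic energy, above the separated molecules. Alongside it stands a reaction energy of -25.3 kcal/mol at ωB97X-D/6-311+G(d,p)//B3LYP-D3(BJ)/def2-SVP in the gas phase, in electronic energy, between the separate, relaxed molecules of the two sides. Going from B3LYP-D3(BJ)/def2-SVP to ωB97X-D/6-311+G(d,p)//B3LYP-D3(BJ)/def2-SVP, in electronic energy in the gas phase, raises the barrier, counted from the separated molecules, by 5.6 kcal/mol.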